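`C[N+:5](=[CH2:4])[C-:7](C(F)(F)F)[C:2](CC#N)=[O:9]`

A methyl group on N5, a trifluoromethyl group on C7 and a cyanomethyl group on C2 stand at the reacting atoms of `C[N+:5](=[CH2:4])[C-:7](C(F)(F)F)[C:2](CC#N)=[O:9]>>C[N:5]1[CH2:4][O:9][C:2](CC#N)=[C:7]1C(F)(F)F`. As drawn, from left to right, this step is a ring closure of an acyl azomethine ylide to a 4-oxazoline.

What is the molecule on the left? Its backbone is an open chain, C4, N5, C7, C2, O9. N5 is doubly bonded to the methylene carbon C4 and bears a formal plus charge. C7 is singly bonded to N5 and to C2 and bears a formal minus charge. C2 is a carbonyl carbon, doubly bonded to O9.

What is the molecule on the right? It carries no formal charge, and its ring has five members. N5 has three single bonds, to its methyl group, to C4 and to C7. C4 stands between N5 and O9, and a double bond joins C2 and C7.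

Which bonds differ between the two sides? C4-O9 is the new bond, and it closes the ring. N5-C4 drops to a single bond, and C2-O9 drops to a single bond. C7-C2 rises to a double bond. No bond breaks as drawn.

A reaction energy is the difference between the reactant and the product, each at its lowest located minimum; one set of geometries, optimised at B3LYP-D3(BJ)/def2-SVP, serves both levels; electronic energies in the gas phase are used throughout.

This step's reaction energy is -12.8 kcal/mol at M06-2X/def2-TZVP and -13.6 kcal/mol at ωB97M-V/def2-TZVP: a shift of -0.8 kcal/mol.

In this class, with 55 steps counted, the shift has its median at -1.2 kcal/mol; -1.5 kcal/mol to -0.7 kcal/mol holds eight of ten; this step is among those counted and lies inside that span.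

For a further step in this class, take 1.2 kcal/mol off the value at M06-2X/def2-TZVP, and the result estimates that step's reaction energy at ωB97M-V/def2-TZVP, with a margin of 0.5 kcal/mol, as far as that span reaches from the median; such a margin covers the move from one level to the other and says nothing of the error left at the second.

For this step the rule yields -12.8 kcal/mol less 1.2 kcal/mol, that is -14.0 kcal/mol, against -13.6 kcal/mol at ωB97M-V/def2-TZVP; the difference, 0.4 kcal/mol, is inside the margin; if the 1.2 kcal/mol is left out, the gap comes to 0.8 kcal/mol.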